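Take the step `O/[CH:9]=[N:3]\[NH:1][CH:6]=[O:2]>>O[CH:9]1[O:2][CH:6]2[N:3]1[NH:1]2` and read the drawing with me. What sits on the reacting atoms? C9 carries a hydroxyl group and one hydrogen and has a double bond to N3, while C6 is a formyl carbon, with one hydrogen and a double bond to O2, attached to N1, which carries a hydrogen of its own and is bonded to N3. The steps of one class all share one pattern of changing bonds between the same elements; in this step a carbon-nitrogen bond forms, a carbon-oxygen bond forms, a carbon-nitrogen double bond becomes a single bond and a carbon-oxygen double bond becomes a single bond; the members are steps that start from one molecule, taken from two public data sets and computed anew. In the steps of one class the same bonds change and the same ones share an atom; the members have at most 8 non-hydrogen atoms.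

Now to your own case. The reactant is one open chain, in which the two nitrogens stand side by side between the two carbons. Which new bonds do you have to draw? C6-N3 forms, and C9-O2 forms. What happens to the double bonds? C6-O2 drops to a single bond, and C9-N3 drops to a single bond. And what is new in the product? It has two rings: a four-membered ring of C9, O2, C6 and N3 shares the C6-N3 bond with a three-membered ring of C6, N3 and N1. C9 is now a saturated carbon bearing two ring atoms as well as its hydroxyl group and hydrogen, C6 is a saturated carbon bearing three ring atoms as well as its hydrogen, and N3 is a ring-fusion nitrogen with no hydrogen.

Geometries from B3LYP-D3(BJ)/def2-SVP; on them electronic energies in the gas phase, barriers from the minimum at the reactant end of the path. This step's barrier is 71.9 kcal/mol at M06-2X/def2-TZVP and 69.9 kcal/mol at ωB97M-V/def2-TZVP: it moves by -2.0 kcal/mol. Among the 36 steps of its class computed alike the median move is -1.5 kcal/mol; between -2.5 kcal/mol and -0.4 kcal/mol lie eight of ten: this step lies inside that span. In eight of ten or more of these steps the class's median, added to the barrier at M06-2X/def2-TZVP, gave the barrier at ωB97M-V/def2-TZVP to within 1.1 kcal/mol: on a next step of the class computed alike allow for that much. Two distances for this step: 2.0 kcal/mol between its barriers at M06-2X/def2-TZVP and at ωB97M-V/def2-TZVP as they stand, 0.5 kcal/mol once the median is added (70.4 kcal/mol): the latter is within the allowance. This step is one of the 36 steps counted.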